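`Cl[C:4]1=[CH:9][CH2:3][C:6](=[O:7])[CH2:2]1>>[O+:7]#[C-:6].Cl[C:4]([CH:9]=[CH2:3])=[CH2:2]`

`c1cncc([C:4]2=[CH:9][CH2:3][C:6](=[O:7])[CH2:2]2)c1>>[O+:7]#[C-:6].c1cncc([C:4]([CH:9]=[CH2:3])=[CH2:2])c1`

The two reactions drawn here belong to one class: read from left to right, each is a cheletropic loss of carbon monoxide from a cyclic ketone to a diene.

The reacting core is the same in both reactions. Each starting material is a five-membered carbon ring: the ketone carbon C6 carrying O7, the methylene carbons C2 and C3 on either side of it, and the alkene carbons C4 and C9, which close the ring between C2 and C3. Two bonds break, C3-C6 and C2-C6. The double bonds of the remaining four-carbon chain then shift: C4-C9 drops to a single bond, while C4-C2 and C3-C9 each rise to a double bond; in the departing carbonyl group, C6-O7 rises to a triple bond. The products of each reaction are carbon monoxide, made up of C6 and O7, and an open-chain diene with methylene ends at C2 and C3.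

The one group that is changed sits on C4. The chloro member has a chlorine atom there. The 3-pyridyl member has a pyridine ring, joined through a carbon with one ring carbon between it and the ring nitrogen. C4 keeps the same three neighbours from start to finish. It stands next to C2, an atom that loses its bond to C6, and C9 lies between C4 and C3.

Two barriers that lie 1.0 kcal/mol or less apart count as too close to call; both members' barriers are counted from the reactant at its lowest located minimum; every barrier below is an electronic energy at B3LYP-D3(BJ)/def2-SVP; the energies in both media rest on the geometries optimised in the gas phase.

In the gas phase one finds a barrier of 53.4 kcal/mol for the chloro member and of 54.7 kcal/mol for the 3-pyridyl member; the chloro member's is the lower by 1.3 kcal/mol.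

For the chloro member the barrier in a conductor-like polarizable continuum model of acetonitrile is 55.3 kcal/mol, for the 3-pyridyl member it is 57.1 kcal/mol; the chloro member's is the lower by 1.8 kcal/mol.

The change from the gas phase to the conductor-like model of acetonitrile moves the chloro member's barrier by +1.9 kcal/mol and the 3-pyridyl member's by +2.4 kcal/mol; the 3-pyridyl member's barrier less the chloro member's makes a gap of +1.3 kcal/mol before the change and of +1.8 kcal/mol after, a move of 0.5 kcal/mol.

Across 320 counted pairs of 264 reactions in this class, the median size of a barrier's move is 2.0 kcal/mol, that of a gap's move 0.3 kcal/mol; 0.6 kcal/mol or less holds for eight of ten gaps; the order that is called in the gas phase, in 131 pairs, stands in the conductor-like model of acetonitrile in 116, is turned round in none and is too close to call in 15; the count holds this pair too.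

If a further pair of this class is in question, the estimate of the gap in the conductor-like model of acetonitrile is the gap in the gas phase, to within 0.6 kcal/mol in eight cases of ten; against a gap's 0.3 kcal/mol, a barrier's own median move is 2.0 kcal/mol: twice as much or more; these numbers leave aside how near the continuum model comes to the truth.

This pair's gap moves by 0.5 kcal/mol, within the 0.6 kcal/mol that eight of ten keep; the order of the two holds, with the chloro member the lower in the gas phase as in the conductor-like model of acetonitrile.

How often such an estimate holds was counted on some computed cases of the class; for further cases it may hold less often.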